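The pair for these notes. The trimethylsiloxy member: `CO[C@@H:7]1[C:6](=O)[CH:4]=[C:8]1O[Si](C)(C)C>>CO/[CH:7]=[C:8](/O[Si](C)(C)C)[CH:4]=[C:6]=O`. The 4-chlorophenyl member: `CO[C@@H:7]1[C:6](=O)[CH:4]=[C:8]1c1ccc(Cl)cc1>>CO/[CH:7]=[C:8](/c1ccc(Cl)cc1)[CH:4]=[C:6]=O`.

The pair shown is made of two reactions of a single class: from left to right as drawn, an electrocyclic ring opening of a cyclobutenone to a vinylketene each time.

Same in both: the left-hand side is a four-membered carbon ring with a ketone carbonyl, a ring double bond and a methoxy group on the saturated ring carbon. Labels around the ring run C6, C4, C8, C7 and back to C6. C6 is the carbonyl carbon, C7 carries the methoxy group, and C4-C8 is the ring double bond. The right-hand side is an open chain, C7, C8, C4, C6, ending in the ketene unit at C6.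

Bond changes, the same for both members: C6-C7 breaks, and that opens the ring. C6-C4 rises to a double bond, C8-C7 rises to a double bond, and C4-C8 drops to a single bond.

The one changed group is the one on C8. The trimethylsiloxy member has the trimethylsiloxy group there, bound through its oxygen. The 4-chlorophenyl member has the 4-chlorophenyl ring, bound through a ring carbon, with the chlorine further off at the para position. On both sides of each reaction the group stands directly on C8, an atom whose bonds change, next to C4 and C7.

Gas phase and electronic energy are common to the four reaction energies; which member has the lower, that is the more negative, reaction energy is said only for differences above 1.0 kcal/mol; at neither level is a structure relaxed again: reactants and products stand as optimised at B3LYP-D3(BJ)/def2-SVP; both reaction energies are defined alike: the difference between the reactant and the product, each at its lowest located minimum, with the left-hand side subtracted.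

At B3LYP-D3(BJ)/def2-SVP the trimethylsiloxy member shows a reaction energy of 3.7 kcal/mol, the 4-chlorophenyl member one of -3.4 kcal/mol, so that the 4-chlorophenyl member lies 7.1 kcal/mol lower.

The reaction energies at ωB97M-V/def2-TZVP are 5.5 kcal/mol (the trimethylsiloxy member) and -1.1 kcal/mol (the 4-chlorophenyl member); the difference comes to 6.6 kcal/mol, and the lower value belongs to the 4-chlorophenyl member.

Subtracting the trimethylsiloxy member's reaction energy from the 4-chlorophenyl member's gives the energy of a formal exchange: the 4-chlorophenyl member's reaction forwards, the trimethylsiloxy member's backwards.

The step from B3LYP-D3(BJ)/def2-SVP to ωB97M-V/def2-TZVP changes the reaction energy of the trimethylsiloxy member by +1.8 kcal/mol and that of the 4-chlorophenyl member by +2.3 kcal/mol; the difference reads -7.1 kcal/mol at B3LYP-D3(BJ)/def2-SVP and -6.6 kcal/mol at ωB97M-V/def2-TZVP and so changes by 0.5 kcal/mol.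

The count for this class covers 350 pairs built from 307 reactions: this change of level shifts a reaction energy by 2.2 kcal/mol and the difference within a pair by 0.8 kcal/mol, median sizes; in eight pairs out of ten the difference changes by at most 1.4 kcal/mol; ranking is possible at B3LYP-D3(BJ)/def2-SVP for 259 pairs: at ωB97M-V/def2-TZVP the ranking comes out the same in 214, opposite in none, too close to call in 45; this pair was itself counted.

Looking ahead to the next pair of this class, the difference at ωB97M-V/def2-TZVP can be put equal to the one at B3LYP-D3(BJ)/def2-SVP, a rule that is off by 1.4 kcal/mol or less eight times out of ten; of the 259 ranked pairs the ranking survives in 214; single reaction energies are shifted at least twice as much, 2.2 kcal/mol against 0.8 kcal/mol in the median; the accuracy of either level is not what these counts test.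

The rule, applied to this pair, misses by 0.5 kcal/mol, within the 1.4 kcal/mol allowed; the ranking is the same both times: the 4-chlorophenyl member lies lower at B3LYP-D3(BJ)/def2-SVP and at ωB97M-V/def2-TZVP.

How often such an estimate holds was counted on some computed cases of the class; for further cases it may hold less often.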